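Student: Here is the step I was given, `COc1cccc(-c2c[c:5]([O-:4])c3c(ccc(c3)OC)n2)c1.[CH3:2][Br:9]>>[c:5]1([O:4][CH3:2])cc(nc2c1cc(OC)cc2)-c1cc(OC)ccc1.[Br-:9]`, so how do I reason through it from the drawing alone?

Tutor: At the saddle point, how long are O4-C2 and C2-Br9, and how much bonding does each of them carry? Let us read the drawing with that question in mind. As drawn, the step is an SN2 attack on an alkyl halide by an aryloxide. In the substrate, O4 bears the formal negative charge and is bonded to C5, a carbon of the ring that also holds the nitrogen. In the bromomethane, C2 bears three hydrogens and Br9. One bond forms, O4-C2, and one breaks, C2-Br9. In the product, O4 sits between C5 and C2, and Br9 stands alone as the bromide anion.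

That leaves several open questions. How long are the two bonds in each picture? From which direction does O4 meet C2? What happens to C5-O4? Which molecule gives electrons?

Take the lengths. The bromomethane has C2-Br9 of length 1.95 Å at the path's reactant end. The saddle point shows lengths of 2.02 Å for O4-C2 and 2.36 Å for C2-Br9 in the transition structure. The product has an O4-C2 separation of 1.43 Å at the end of the path.

Now the bonding, where GFN2-xTB gave the Wiberg bond orders and the charges. The saddle point carries an O4-C2 bond order of 0.34 in the transition state alongside a C2-Br9 bond order of 0.57. The same picture has a C5-O4 bond order of 1.36. For the direction of approach, the geometry has O4-C2-Br9 at 179° at the saddle.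

And the electrons? In the calculation, the substrate has given up charge at the transition state, and the bromomethane has taken up charge at the transition state.

Now, how large is the barrier, and where does the step finish? The neural network potential OrbMol v2 provided energies and coordinates. For the energies, values are gas-phase free energy (1 atm, 298 K, low modes after Grimme), measured from the separate molecules, if nothing else is said. The calculation finds a 16.1 kcal/mol barrier. For the two sides of the step it finds a reaction energy of -1.3 kcal/mol, between the separated, relaxed molecules of both sides. A single initial conformer stands behind the barrier. The potential approximates ωB97M-V in def2-TZVPD.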